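The azide `C=C[N:6]=[N+:9]=[N-:3]` carries a vinyl group on N6. N9 stands in the middle of the three nitrogens with a formal positive charge, and N3 is the bare terminal nitrogen with a formal negative charge. The alkene `COC[CH:1]=[C:8](C)C` has its double bond between C1 and C8. C1 bears one hydrogen and the methoxymethyl group, and C8 bears two methyl groups and no hydrogen. The reacting ends are N6 and N3 on one side, C1 and C8 on the other. Each end of the azide must find one end of the alkene, and two pairings are possible.

In the reaction `C=C[N:6]=[N+:9]=[N-:3].COC[CH:1]=[C:8](C)C>>C=C[N:6]1[N:9]=[N:3][C@H:1](COC)[C:8]1(C)C`, N6-C8 and N3-C1 form: the carbon with the two methyl groups goes to the nitrogen that carries the vinyl group, and this path has the name methyl-bearing carbon at substituted nitrogen. In the reaction `C=C[N:6]=[N+:9]=[N-:3].COC[CH:1]=[C:8](C)C>>C=C[N:6]1[N:9]=[N:3][C:8](C)(C)[C@@H:1]1COC`, N6-C1 and N3-C8 form: that carbon goes to the bare terminal nitrogen, and this path has the name methyl-bearing carbon at terminal nitrogen. Each path closes a five-membered ring of N6, N9, N3 and the two alkene carbons, giving `C=C[N:6]1[N:9]=[N:3][C@H:1](COC)[C:8]1(C)C` on one path and `C=C[N:6]1[N:9]=[N:3][C:8](C)(C)[C@@H:1]1COC` on the other. The two rings share their atoms and differ in which carbon stands next to which nitrogen. On each path two bonds form, C1-C8 drops to a single bond, and N6-N9 drops to a single bond.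

The forecaster reasoned that the alkene would act through its filled orbital and the azide through its empty one. The forecaster expected that empty orbital to be concentrated on N3. The forecaster thought that N6 would be the more nucleophilic end of the azide. The forecaster reasoned that the two methyl groups on C8 would polarise the double bond and leave C1 as the more nucleophilic carbon. The forecaster judged that the matched pairing would join C1 to N3 and C8 to N6. The forecaster thought that the two methyl groups beside N6 would pull the other way. The forecaster judged that the vinyl group would be slender enough for the orbital polarisation to decide. The forecaster expected that the methyl-bearing carbon at substituted nitrogen path would have the lower barrier. The forecaster reasoned that the opposing pull would take away part of the orbital advantage and shrink the gap between the two barriers.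

Here the level is ωB97M-V/def2-TZVP//B3LYP-D3(BJ)/def2-SVP in the gas phase, energies are told in electronic energy and a barrier is measured from the separated molecules, save where something else is named. On the order of the two paths, the blind forecast that the methyl-bearing carbon at substituted nitrogen path would have the lower barrier holds: the barrier in electronic energy above the separated molecules at ωB97M-V/def2-TZVP//B3LYP-D3(BJ)/def2-SVP in the gas phase on the methyl-bearing carbon at substituted nitrogen path, 19.7 kcal/mol, is lower than that on the methyl-bearing carbon at terminal nitrogen path, 20.9 kcal/mol. The blind forecast of 2.5 kcal/mol for the gap by which the methyl-bearing carbon at substituted nitrogen path would lie below the other, both barriers taken in electronic energy above the separated molecules at ωB97M-V/def2-TZVP//B3LYP-D3(BJ)/def2-SVP in the gas phase, came out 1.3 kcal/mol too large, which counts as a hit. In the calculation, the barrier in electronic energy above the separated molecules at ωB97M-V/def2-TZVP//B3LYP-D3(BJ)/def2-SVP in the gas phase of the methyl-bearing carbon at terminal nitrogen path lies 1.2 kcal/mol above that of the methyl-bearing carbon at substituted nitrogen path. On these barriers, the methyl-bearing carbon at substituted nitrogen path is favoured over the methyl-bearing carbon at terminal nitrogen path, of the paths computed.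

Turning to the two transition states, the bond orders are of Wiberg's kind, in the IAO basis, at B3LYP-D3(BJ)/def2-SVP. Both hold the reacting atoms in a ring of five. For the path that joins C8 to N6, N6-C8 has made 28% of its change in bond order at the transition state of the methyl-bearing carbon at substituted nitrogen path, and N3-C1 has made 36% of its change in bond order. This saddle point has a synchronicity of 0.87 at the transition state of the methyl-bearing carbon at substituted nitrogen path. For the path that joins C1 to N6, N6-C1 has made 31% of its change in bond order at the transition state of the methyl-bearing carbon at terminal nitrogen path, and N3-C8 has made 36% of its change in bond order. This saddle point has a synchronicity of 0.92 at the transition state of the methyl-bearing carbon at terminal nitrogen path. Set side by side, the mean share of their change in bond order that the two forming bonds have made at the transition state of the methyl-bearing carbon at substituted nitrogen path, 32%, and that at the transition state of the methyl-bearing carbon at terminal nitrogen path, 33%, are about the same. On their place along the path, the transition state is early in both paths.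

The two product rings come next. Between them, the reaction energy in electronic energy between the separate, relaxed molecules of the two sides at ωB97M-V/def2-TZVP//B3LYP-D3(BJ)/def2-SVP in the gas phase on the methyl-bearing carbon at terminal nitrogen path, -35.5 kcal/mol, is lower than that on the methyl-bearing carbon at substituted nitrogen path, -32.3 kcal/mol. With the energies taken from the geometry's own method, the barrier in electronic energy above the separated molecules at B3LYP-D3(BJ)/def2-SVP in the gas phase on the methyl-bearing carbon at terminal nitrogen path, 14.0 kcal/mol, is higher than that on the methyl-bearing carbon at substituted nitrogen path, 12.4 kcal/mol.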